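I start with the bonds to be made and broken, labelled on the reacting atoms in `COC(=O)[c:3]1c(=O)o[cH:2][cH:9][cH:8]1.CNC(=O)[CH:5]=[CH2:6]>>CNC(=O)[C@@H:5]1[C@@H:2]2OC(=O)[C@@:3](C(=O)OC)([CH:8]=[CH:9]2)[CH2:6]1`. As drawn, from left to right, this step is a Diels-Alder reaction of a 2-pyrone with an alkene. Two bonds have to form, C3-C6 and C2-C5, and each links one molecule to the other. No atom leaves in this step. The left side holds two molecules. One is the pyrone, a six-membered ring with one ring oxygen and a lactone carbonyl, and with a methyl ester group on C3. The other is a small alkene, C6-C5, with a methylamide group on C5 and a methylene end at C6. The pyrone's reacting stretch is four carbons long, running C3, C8, C9, C2, and the new bonds land on its two ends. C3 is the ester-bearing end, and it takes the methylene end C6. C2 is the end bonded to the ring oxygen, and it takes C5, the alkene carbon with the amide. C6-C5 drops to a single bond. In the ring, C3-C8 and C9-C2 each drop to a single bond, and C8-C9 rises to a double bond. The right side holds one molecule, a bridged bicycle with C2 and C3 as its bridgeheads. Three bridges of two atoms each join them: C5 and C6, then C8 and C9, then the lactone's oxygen and carbonyl carbon. As drawn, C2, C3 and C5 are stereocentres in the product. For both reaction energies the reactant side's energy is taken off the product side's: a difference between the separate, relaxed molecules of the two sides; the geometries, the harmonic frequencies and the energies all come from one level, B3LYP-D3(BJ)/def2-SVP in the gas phase; the class is one in which two molecules become one. A correction of +4.6 kcal/mol leads from this step's reaction energy of -26.6 kcal/mol in electronic energy to -22.0 kcal/mol with zero-point energy. The correction is a change in zero-point energy, the energy that every vibration keeps even at absolute zero: two molecules end as one, so free motion has turned into further vibrations, and the product side holds more zero-point energy. Over all 22,029 computed steps in which two molecules become one, whatever their class, none larger than 28 non-hydrogen atoms, the corrections centre on a median of +4.5 kcal/mol, with four in five between +3.4 kcal/mol and +5.6 kcal/mol; so a step of no known class is estimated by its electronic reaction energy plus 4.5 kcal/mol, with 1.1 kcal/mol as the margin. That margin comes from the classes counted, most of them cycloadditions, and holds less often outside them. Set apart as this class, 317 counted steps show a median correction of +4.5 kcal/mol, with +4.1 kcal/mol to +4.9 kcal/mol for four in five; the step told here stands inside that range. To estimate the reaction energy with zero-point energy of a further step of this class, add 4.5 kcal/mol to its electronic reaction energy and allow 0.4 kcal/mol, as far as that range reaches from the median; neither margin says how accurate a reaction energy is at this level: each measures the spread of the correction. This step by the coarser rule: -22.1 kcal/mol, against -22.0 kcal/mol from the calculation, a gap of 0.1 kcal/mol, inside that rule's margin of 1.1 kcal/mol. The class's rule yields -26.6 kcal/mol plus 4.5 kcal/mol, that is -22.1 kcal/mol, and leaves 0.1 kcal/mol to the computed -22.0 kcal/mol: inside the class's margin of 0.4 kcal/mol; on this step neither rule is the closer.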